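`C#[C:3][CH2:5][OH:2].CC(C)[C:8](C)=[O:6]`

Notes to self on the bookkeeping of this step. C8-C3 forms and O6-H2 forms; C5-C3 breaks and O2-H2 breaks. Alongside, C5-O2 rises to a double bond and C8-O6 drops to a single bond.

The whole thing written out: `C#[C:3][CH2:5][OH:2].CC(C)[C:8](C)=[O:6]>>[O:2]=[CH2:5].C#[C:3][C:8](C)(C(C)C)[OH:6]`. The alcohol `C#[C:3][CH2:5][OH:2]` carries its alkynyl carbon C3 on the methylene carbon C5, and C5 carries the hydroxyl group, O2 with H2. The ketone `CC(C)[C:8](C)=[O:6]` has the carbonyl pair C8 and O6, with a methyl and an isopropyl group on C8. The alkynyl group moves from C5 to C8, and H2 moves from O2 to O6. What is left of the alcohol is `[CH2:5]=[O:2]`; the ketone ends as the tertiary alcohol `C#[C:3][C:8](C)([OH:6])C(C)C`. At the saddle point the reacting atoms C3, C5, O2, H2, O6 and C8 form a ring of six.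

Convention for everything below: the level is B3LYP-D3(BJ)/def2-SVP in the gas phase and the energies are given in electronic energy, unless something else is named; a barrier is counted from the separated molecules. The saddle point and the minima on both sides were optimised at that level, and each of the other levels is a single point on those geometries.

Questions I want answered. How high is the barrier at the geometry's own level? What do the two other levels give for it? What is the reaction energy at each level? Which way does each shift go, and by how much?

Barriers: on the geometries optimised at B3LYP-D3(BJ)/def2-SVP, the saddle point's and those of the minima on both sides, the barrier in electronic energy above the separated molecules in the gas phase comes to 38.0 kcal/mol at B3LYP-D3(BJ)/def2-SVP, 46.6 kcal/mol at M06-2X/def2-TZVP and 48.0 kcal/mol at ωB97M-V/def2-TZVP.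

Now the two sides of the equation. The geometry's own level yields a reaction energy of 8.8 kcal/mol in electronic energy between the separate, relaxed molecules of the two sides at B3LYP-D3(BJ)/def2-SVP in the gas phase. Next comes a reaction energy of 8.9 kcal/mol in electronic energy between the separate, relaxed molecules of the two sides at M06-2X/def2-TZVP//B3LYP-D3(BJ)/def2-SVP in the gas phase. The third entry is a reaction energy of 8.4 kcal/mol in electronic energy between the separate, relaxed molecules of the two sides at ωB97M-V/def2-TZVP//B3LYP-D3(BJ)/def2-SVP in the gas phase.

Then the shifts against the geometry's own level, same order of levels. In electronic energy in the gas phase, the change from B3LYP-D3(BJ)/def2-SVP to M06-2X/def2-TZVP//B3LYP-D3(BJ)/def2-SVP raises the barrier, counted from the separated molecules, by 8.6 kcal/mol. In electronic energy in the gas phase, the change from B3LYP-D3(BJ)/def2-SVP to ωB97M-V/def2-TZVP//B3LYP-D3(BJ)/def2-SVP raises the barrier, counted from the separated molecules, by 10.0 kcal/mol.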